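Look at what sits on the reacting atoms in this reaction as drawn: `COC(=O)c1ccc([C@H:3]([CH3:7])[O:6][C:1](C)=[O:5])cc1>>COC(=O)c1ccc([CH:3]=[CH2:7])cc1.C[C:1](=[O:6])[OH:5]`. As drawn, from left to right, this step is an ester pyrolysis (syn elimination of an acid from a carboxylic or carbonic ester).

Start with C3. It carries one hydrogen, the methyl carbon C7, the acetate oxygen O6 and a benzene ring, and as drawn it is a stereocentre. What else stands on that ring? A methyl ester group, para to C3, and it has no bond that changes in this step. Next door, C7 is a methyl carbon with three hydrogens, and H7 is the one that moves. Now the acetate: O6 links C3 to the carbonyl carbon C1, and C1 holds the carbonyl oxygen O5 and a methyl group of its own.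

Which bonds change? Begin with the hydrogen. The H7-C7 bond breaks, and H7 ends up on O5, where the H7-O5 bond forms. The C3-O6 bond breaks as well. What happens inside the acetate unit? The O6-C1 bond rises to a double bond, and the C1-O5 bond drops to a single bond. Between the two carbons, the C7-C3 bond rises to a double bond.

Which atoms take part? H7, O5, C1, O6, C3 and C7. At the saddle point these reacting atoms form a ring of six atoms.

What comes out? Two molecules. C3 and C7 are now a vinyl group on the benzene ring: C3 bears one hydrogen, C7 bears two, and C3 is no longer a stereocentre. The other molecule is acetic acid, with O6 as its carbonyl oxygen and O5 bearing the former H7.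

The geometries come from B3LYP-D3(BJ)/def2-SVP; the barriers, electronic energies in the gas phase, count from the reactant at its lowest located minimum. -2.7 kcal/mol: by so much this step's barrier moves from M06-2X/def2-TZVP, 52.7 kcal/mol, to ωB97M-V/def2-TZVP, 50.0 kcal/mol. Eight of ten of the 95 steps of its class computed alike show a move between -2.8 kcal/mol and -1.7 kcal/mol, with a median of -2.4 kcal/mol: this step lies inside that span. The barrier at M06-2X/def2-TZVP with the class's median added came within 0.7 kcal/mol of the barrier at ωB97M-V/def2-TZVP in eight of ten or more of these steps: allow for as much on a next step of the class. For this step too the sum came within the allowance: 50.3 kcal/mol, 0.3 kcal/mol from its barrier at ωB97M-V/def2-TZVP; taken as it is, the barrier at M06-2X/def2-TZVP misses that at ωB97M-V/def2-TZVP by 2.7 kcal/mol; this step is one of the 95 steps counted.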